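Look at the two drawings before anything else. The first reaction is `C[N:5](CO)[O:2][CH:4](C)C>>C[N+:5](CO)([O-:2])[CH:4](C)C`, the second is `CC[N:5](C)[O:2][CH:4](C)C>>CC[N+:5](C)([O-:2])[CH:4](C)C`. In each reactant N5 is bonded to O2, and O2 bears the isopropyl carbon C4. In each product C4 is bonded to N5, which now has a formal positive charge, and O2 has a formal negative one. What has to change between the two drawings? C4-O2 breaks and C4-N5 forms, and the three reacting atoms make a ring of three at the saddle point.

Now find the one difference. N5 bears a methyl group in both reactants, and one further group: hydroxymethyl in `C[CH:4](C)[O:2][N:5](C)CO`, ethyl in `CC[N:5](C)[O:2][CH:4](C)C`. Where does that group sit? Directly on N5, an atom that receives a new bond, and next to O2.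

What would you say from the structures alone? A forecaster who saw no number reasoned that positive charge should build on nitrogen and negative charge on oxygen at the saddle point. It reasoned that the ethyl group would do nothing beyond weak donation to nitrogen. The forecaster argued that the hydroxyl hydrogen of the other group could reach O2 and would stabilise the oxygen as its negative charge develops. It thought that the pull of the hydroxymethyl group on nitrogen should count against this, but that the penalty would be outweighed. The hydroxymethyl member was therefore expected to need the smaller climb.

You need a convention before any energy: unless something else is named, an energy here is an electronic energy at B3LYP-D3/TZVP in the gas phase, and a barrier is counted from the reactant as the data set optimised it on its own. The energies are the RGD1 data set's own, at B3LYP-D3/TZVP; the set assigned each saddle point to its reaction with a trained classifier and reports no path followed from any of them at a DFT level; bond orders and charges are ours, at B3LYP-D3(BJ)/def2-SVP on the data set's geometries. For the pair the calculation gives this result: the barrier in electronic energy at B3LYP-D3/TZVP in the gas phase (above the reactant as the data set optimised it on its own) of the ethyl member lies 3.7 kcal/mol above that of the hydroxymethyl member. On which member lies below: the blind forecast that the hydroxymethyl member would have the lower barrier holds: the barrier in electronic energy at B3LYP-D3/TZVP in the gas phase (above the reactant as the data set optimised it on its own) for the ethyl member, 71.1 kcal/mol, is higher than that for the hydroxymethyl member, 67.4 kcal/mol. On the size of the gap: the blind forecast of 3.0 kcal/mol for the gap by which the hydroxymethyl member would lie below the other, both barriers taken in electronic energy at B3LYP-D3/TZVP in the gas phase (above the reactant as the data set optimised it on its own), came out 0.7 kcal/mol too small, which counts as a hit.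

Now set the two saddle points side by side. The varied group stands on N5. The bond to ask about next is C4-N5. The calculation finds that C4-N5 at the transition state of the hydroxymethyl member, 2.01 Å, is longer than that bond at the transition state of the ethyl member, 1.96 Å. The partner bond appears as C4-O2 at 2.05 Å at the transition state of the hydroxymethyl member, and in the other case as C4-O2 at 2.02 Å at the transition state of the ethyl member.

How far have the bonds changed? One definition: bond orders are Wiberg bond orders in the IAO basis, at B3LYP-D3(BJ)/def2-SVP on the data set's geometries. By that count the mean share of their change in bond order that the two forming and breaking bonds have made at the transition state of the hydroxymethyl member, 53%, and that at the transition state of the ethyl member, 55%, are about the same, and the transition state is central in both members. For one member the calculation separates the two bonds: at the transition state of the hydroxymethyl member, C4-O2 is further along than C4-N5. How evenly do the two bonds change? The calculation finds that the synchronicity at the transition state of the hydroxymethyl member, 0.73, is smaller than that at the transition state of the ethyl member, 0.79.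

And the product side? There the calculation finds that the reaction energy in electronic energy at B3LYP-D3/TZVP in the gas phase (between the molecules of the two sides, each as the data set optimised it on its own) for the hydroxymethyl member, 9.9 kcal/mol, is lower than that for the ethyl member, 15.6 kcal/mol.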